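`Fc1ccc([N:1]=[N+:6]=[N-:5])cc1.C[C:9]#[C:7]Br`

Read from the drawing, the groups at the reacting atoms are a para-fluorophenyl ring on N1, a bromine on C7 and a methyl group on C9, in the reaction `Fc1ccc([N:1]=[N+:6]=[N-:5])cc1.C[C:9]#[C:7]Br>>C[c:9]1[n:5][n:6][n:1](-c2ccc(F)cc2)[c:7]1Br`. As drawn, from left to right, this step is a 1,3-dipolar cycloaddition of an azide to an alkyne. On the left stand two molecules. One, `[N-:5]=[N+:6]=[N:1]c1ccc(F)cc1`, is an aryl azide: a chain of three nitrogens, N1, N6 and N5, with N1 bound to the fluorinated benzene ring, a formal positive charge on the middle atom N6 and a formal negative charge on the terminal atom N5. The other, `C[C:9]#[C:7]Br`, is a bromoalkyne whose triple bond joins C7 and C9. On the right stands one molecule, `C[c:9]1[n:5][n:6][n:1](-c2ccc(F)cc2)[c:7]1Br`, a five-membered ring of three nitrogens and two carbons. Two bonds are new on the product side: N1-C7 and N5-C9. The drawing has no bond gone outright. C7-C9 is a triple bond on the left and a ring bond on the right, and N1-N6 and N6-N5, the linked double bonds of the azide, are ring bonds in the product. In that ring the aryl-bearing N1 stands next to the bromine-bearing C7, and the methyl-bearing C9 stands next to N5. The formal charges of the azide are absent from the product as drawn. By reaction energy is meant the difference between the separate, relaxed molecules of the two sides; the two levels differ in how the energy is computed, not in the structures: the geometries are those of B3LYP-D3(BJ)/def2-SVP; electronic energies in the gas phase are used throughout. This step's reaction energy reads -67.7 kcal/mol at M06-2X/def2-TZVP and -72.8 kcal/mol at ωB97M-V/def2-TZVP; the shift is -5.1 kcal/mol. For this class (427 counted steps), shifts run from -4.5 kcal/mol to -3.1 kcal/mol in eight cases of ten, with a median of -3.5 kcal/mol; this step, one of those counted, lies under that span. With a further step of this class in hand, take 3.5 kcal/mol off the value at M06-2X/def2-TZVP, and the result estimates that step's reaction energy at ωB97M-V/def2-TZVP, give or take 1.0 kcal/mol, that span's farthest reach from its median; such a margin covers the move from one level to the other and says nothing of the error left at the second. This step by the rule: -67.7 kcal/mol less 3.5 kcal/mol comes to -71.2 kcal/mol; the value computed at ωB97M-V/def2-TZVP is -72.8 kcal/mol; the difference, 1.6 kcal/mol, is outside the margin.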